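Two drawings go on the board, one beside the other: `[H]/[N:4]=[CH:5]/[C:13]1(C)C[CH:11]1C.[H][H]>>C[CH2:11]C/[C:13](C)=[CH:5]/[NH2:4]` and `C=[CH:14][C:10](C)(N[CH:7]=[O:15])[OH:9]>>C=[CH:14][CH:7](N[C:10](C)=[O:9])[OH:15]`. The one on the left we call the first reaction, the one on the right the second reaction. They share no molecule, and we read each of them atom by atom.

We take the left side now. Two molecules go in. One is `[H]/[N:4]=[CH:5]/[C:13]1(C)C[CH:11]1C`, built on a three-membered carbon ring. C13 is a ring carbon that bears a methyl group and also C5. C5 carries a double bond to N4, and N4 holds one hydrogen of its own. C11 is the neighbouring ring carbon, with a methyl group and one hydrogen, and the third ring atom is a plain methylene. The other molecule is hydrogen itself, `[H][H]`, with Ha and Hb bonded to each other.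

Where do those two hydrogens go? Two bonds break: Ha-Hb and the ring bond C11-C13. Two bonds form: C11-Hb and N4-Ha. One hydrogen of the incoming molecule lands on carbon and the other on nitrogen, at opposite ends of the reacting stretch. N4-C5 drops to a single bond, and C13-C5 rises to a double bond. Counting Ha, Hb, C11, C13, C5 and N4, the reacting atoms form a ring of six atoms at the transition state. What comes out is `C[CH2:11]C/[C:13](C)=[CH:5]/[NH2:4]`, one open-chain molecule. The three-membered ring has gone. C13 now holds a methyl group, a propyl chain in which C11 is a methylene, and its double bond to C5. N4 has become an amino group with two hydrogens.

The first reaction's barriers are counted from the separated molecules, the second's from the minimum at the reactant end of the path; all stand at ωB97M-V/def2-TZVP on geometries from B3LYP-D3(BJ)/def2-SVP in the gas phase. Temperature 298.15 K; zero-point and thermal terms from a frequency calculation at B3LYP-D3(BJ)/def2-SVP. The barrier of the first reaction, kind by kind, in kcal/mol: 63.1 (electronic energy), 65.4 (with zero-point energy), 63.3 (enthalpy), 72.8 (free energy, harmonic, 1 atm), 70.9 (free energy, low modes after Grimme, 1 M).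

Now the right side of the board, where one molecule goes in: `C=[CH:14][C:10](C)(N[CH:7]=[O:15])[OH:9]`. C10 carries four groups: a methyl group, a vinyl group joined through C14, a hydroxyl group made of O9 and H9, and a nitrogen. That nitrogen bears a hydrogen and a formyl group, whose carbon C7 has its double bond to O15.

Two bonds break here: C10-C14 and O9-H9. Two bonds form: C7-C14 and O15-H9. C10-O9 rises to a double bond, and C7-O15 drops to a single bond. The vinyl group travels from C10 to C7, and H9 travels from O9 to O15. The nitrogen stands between C10 and C7 on both sides of the arrow and keeps both of its bonds to carbon. Going round H9, O9, C10, C14, C7 and O15, the reacting atoms form a ring of six atoms at the transition state. The product is `C=[CH:14][CH:7](N[C:10](C)=[O:9])[OH:15]`. C7 now holds the vinyl group, a hydroxyl group and one hydrogen, while C10 holds its methyl group and the carbonyl oxygen O9. The formyl group of the start has given way to an acetyl group on nitrogen.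

The second reaction's barrier in kcal/mol: electronic energy 73.0; with zero-point energy 70.4; enthalpy 69.8; free energy (harmonic, 1 atm) 71.4; free energy (low modes after Grimme, 1 M) 71.1.

Look back at what enters on each side: a ring compound and a molecule of hydrogen on the left, one vinyl compound on the right. From 1 atm to 1 M: the first reaction's free-energy barrier, in which two molecules become one saddle point, falls by 1.9 kcal/mol at 298.15 K (RT ln 24.46); the second reaction's, in which one species goes in, stays as it is. Apart from the standard state, the last step moves the first reaction's barrier by about -0.1 and the second's by about -0.3 kcal/mol: the low modes' treatment after Grimme.

Standing back from the board, two molecules go into the first reaction, one into the second reaction; in both a hydrogen is among the atoms whose bonds form or break. Read off the drawings, the likeness reaches past the hydrogen. Each reaction has two bonds forming and two breaking. Each has one bond dropping to a single bond and one rising to a double bond, and each ends in one molecule. The unlikeness is just as plain. The left side gives up a carbon ring and a whole molecule of hydrogen, and the right side moves a hydrogen and a vinyl group within one molecule. On the left, C11-C13 is lost and hydrogen takes up the open place at C11. On the right, C10-C14 breaks and C7-C14 forms, so the carbon skeleton is rearranged. The left side has nitrogen among its reacting atoms, and the right side has two oxygens there.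

In the calculation, for the pair of molecules on the left and the lone molecule on the right, with zero-point energy the second reaction's barrier changes by -2.6 and the first reaction's by +2.3 kcal/mol: the lower step, by 4.9 kcal/mol, is the second reaction's.

Between the ring opening and the migration, in electronic energy the second reaction's barrier is the higher by 9.9 kcal/mol; in free energy (low modes after Grimme, 1 M) the two lie within 1.0 kcal/mol of each other: the gap has closed to within that mark.

The drawings stay on the board: a three-membered ring opening under a molecule of hydrogen on one side, a vinyl group and a hydrogen each shifting toward the formyl end on the other. Zero-point energy gives +4.9, the step to enthalpy -1.5, the step to free energy +7.9 and the last step -1.6 kcal/mol to the first reaction's barrier less the second's: in sum +9.7 kcal/mol, from -9.9 kcal/mol in electronic energy to -0.2 kcal/mol in free energy (low modes after Grimme, 1 M); a plus raises the first reaction's barrier against the second's. The largest of the four parts is that of the step to free energy; the step to free energy and the last step pull against each other.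

With two molecules on the left and one on the right, from enthalpy to free energy (harmonic, 1 atm) the first reaction's barrier shifts by +9.5 and the second reaction's by +1.6 kcal/mol; 7.9 kcal/mol lies between the two steps, and the higher one is the first reaction's.

Hydrogen and the ring compound are one structure at their saddle point. The first reaction: translation +8.3, rotation +0.9, vibrations +0.3 kcal/mol: together the step of +9.5 kcal/mol from enthalpy to free energy (harmonic, 1 atm).

One molecule enters on the right, and it is still one structure at its saddle point. Of the second reaction's step of +1.6 kcal/mol from enthalpy to free energy (harmonic, 1 atm), translation gives 0.0, rotation +0.1, the vibrations +1.5 kcal/mol.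

Holding both saddle points in view, translation and rotation, the motion of whole molecules, move the first reaction's barrier by +9.2 and the second reaction's by +0.1 kcal/mol.

Our pair has a ring compound meeting a molecule of hydrogen on the left and a lone vinyl compound on the right, and the step from enthalpy to free energy is the higher for the reaction from two molecules, as in 100 of 100 pairs of this kind.

Where two molecules must meet, the saddle point has less freedom of motion than the separate molecules; the entropy lost, times the temperature, adds to the free-energy barrier.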